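Start with what sits on the reacting atoms in the drawing: `N#CC[N:9]=[N+:3]=[N-:5].C[C:6](C1CCC1)=[CH2:1]>>C[C@:6]1(C2CCC2)[N:5]=[N:3][N:9](CC#N)[CH2:1]1`. The alkene `[CH2:1]=[C:6](C)C1CCC1` has a bare methylene end, C1, with two hydrogens and nothing else on it. Its other end, C6, has no hydrogen at all and carries a methyl group and a cyclobutyl group. The azide `N#CC[N:9]=[N+:3]=[N-:5]` is a chain of three nitrogens: N9 carries the side group, N3 stands in the middle with the formal plus charge, and N5 is the bare terminal nitrogen with the formal minus charge. Every member uses this same alkene, and the three azide nitrogens keep their labels throughout.

Two bonds form, N9-C1 and N5-C6, both drawn in the same step. The product is `C[C@@:6]1(C2CCC2)[CH2:1][N:9](CC#N)[N:3]=[N:5]1`, with a ring of five atoms made up of N9, N3, N5, C6 and C1. As drawn, N9-N3 drops to a single bond and C1-C6 drops to a single bond. The product ring has a double bond between N3 and N5, and the formal charges of the azide are gone. C6 ends up with four different neighbours: N5, C1, the methyl group and the cyclobutyl group.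

The one thing that changes from member to member is the group on N9, the nitrogen that bonds to the methylene end of the alkene. Beside the cyanomethyl azide already drawn stand the azides of the allyl member `C=CC[N:9]=[N+:3]=[N-:5]`, the methoxymethyl member `COC[N:9]=[N+:3]=[N-:5]`, the ethyl member `CC[N:9]=[N+:3]=[N-:5]` and the vinyl member `C=C[N:9]=[N+:3]=[N-:5]`. Four of the five put a methylene carbon directly on N9, and they differ in what that carbon carries: a cyano group in cyanomethyl, a carbon-carbon double bond in allyl, an oxygen with its methyl group in methoxymethyl, and a plain methyl group in ethyl. The vinyl member stands apart, with a carbon of a double bond bonded straight to N9. Three of the groups hold a multiple bond. In the vinyl member it touches N9, and in the allyl and cyanomethyl members one methylene carbon stands between. The ethyl group holds single bonds alone. Each group reaches the new ring through N9 and nowhere else.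

From the structures alone, one would expect the group on N9 to set the barrier by tuning the electronic character of the azide. The forecaster reasoned that the alkene would give electrons to the azide, and that anything making the azide a better acceptor would bring the barrier down. The forecaster expected that the cyanomethyl member would have the lowest barrier because the cyano group would pull density out of the azide. The forecaster reasoned that the vinyl member would come second because its double bond would conjugate with N9 and part of that conjugation would be lost at the transition state. The methoxymethyl member should sit in the middle because its oxygen would withdraw less strongly than a cyano group. The forecaster expected that the allyl member would lie just below the ethyl member because its distant double bond would withdraw only slightly. The ethyl group would push electrons toward the azide, so the forecaster expected that the ethyl member would have the highest barrier.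

How high is the climb in each case? One convention comes ahead of the energies: unless the sentence names something else, read every energy as electronic energy at ωB97M-V/def2-TZVP on geometries from B3LYP-D3(BJ)/def2-SVP in the gas phase and every barrier as measured from the separated molecules.

The blind forecast that the barriers would rise in the order the cyanomethyl member, the vinyl member, the methoxymethyl member, the allyl member and the ethyl member holds as far as the calculation tells them apart: in rising order of the barrier in electronic energy above the separated molecules at ωB97M-V/def2-TZVP//B3LYP-D3(BJ)/def2-SVP in the gas phase: the cyanomethyl member, 18.9 kcal/mol; the ethyl member, 21.0 kcal/mol, and the methoxymethyl member, 21.1 kcal/mol, and the vinyl member, 21.4 kcal/mol, and the allyl member, 21.5 kcal/mol, about the same. Over the five azides, the calculation finds a range of 2.6 kcal/mol between the lowest and the highest value of the barrier in electronic energy above the separated molecules at ωB97M-V/def2-TZVP//B3LYP-D3(BJ)/def2-SVP in the gas phase in the series.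

Does the energy of the whole reaction shift from member to member as well? Closing the ring with the cyano group on the chain comes with a reaction energy of -36.3 kcal/mol in electronic energy between the separate, relaxed molecules of the two sides at ωB97M-V/def2-TZVP//B3LYP-D3(BJ)/def2-SVP in the gas phase for the cyanomethyl member. With the double bond one carbon from N9, the calculation has a reaction energy of -33.5 kcal/mol in electronic energy between the separate, relaxed molecules of the two sides at ωB97M-V/def2-TZVP//B3LYP-D3(BJ)/def2-SVP in the gas phase for the allyl member. The oxygen in the chain goes with a reaction energy of -34.8 kcal/mol in electronic energy between the separate, relaxed molecules of the two sides at ωB97M-V/def2-TZVP//B3LYP-D3(BJ)/def2-SVP in the gas phase for the methoxymethyl member. The plain chain comes with a reaction energy of -32.8 kcal/mol in electronic energy between the separate, relaxed molecules of the two sides at ωB97M-V/def2-TZVP//B3LYP-D3(BJ)/def2-SVP in the gas phase for the ethyl member. With the double bond directly on N9, the ring closure has a reaction energy of -35.4 kcal/mol in electronic energy between the separate, relaxed molecules of the two sides at ωB97M-V/def2-TZVP//B3LYP-D3(BJ)/def2-SVP in the gas phase for the vinyl member.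

Next come the transition states themselves, and for these bond orders are Wiberg bond orders in the IAO basis and charges are IAO charges, at B3LYP-D3(BJ)/def2-SVP. How far have the new bonds come at the top of the climb? The transition state is early in all five members. With the cyano group on the chain, N9-C1 has made 32% of its change in bond order at the transition state of the cyanomethyl member, and N5-C6 has made 33% of its change in bond order. For the allyl chain, N9-C1 has made 33% of its change in bond order at the transition state of the allyl member, and N5-C6 has made 34% of its change in bond order. Where oxygen stands in the chain, N9-C1 has made 32% of its change in bond order at the transition state of the methoxymethyl member, and N5-C6 has made 32% of its change in bond order. On the ethyl chain, N9-C1 has made 34% of its change in bond order at the transition state of the ethyl member, and N5-C6 has made 34% of its change in bond order. And where the double bond touches N9, N9-C1 has made 33% of its change in bond order at the transition state of the vinyl member, and N5-C6 has made 35% of its change in bond order.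

Charge is the remaining quantity to look at, starting on the nitrogen that carries the group. In rising order of the charge on N9 at the transition state: the cyanomethyl member, -0.22 e, and the methoxymethyl member, -0.22 e, and the allyl member, -0.20 e, and the ethyl member, -0.20 e, about the same; the vinyl member, -0.17 e. On the terminal nitrogen, the calculation has -0.15 e on N5 at the transition state of the cyanomethyl member, -0.20 e on N5 at the transition state of the allyl member and -0.18 e on N5 at the transition state of the methoxymethyl member. The remaining two azides carry -0.19 e on N5 at the transition state of the ethyl member and -0.16 e on N5 at the transition state of the vinyl member. At the two alkene carbons, the optimised structures have -0.26 e on C1 at the transition state of the cyanomethyl member and 0.03 e on C6. The same two carbons carry -0.25 e on C1 at the transition state of the allyl member and 0.02 e on C6.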